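The reactant `C/[C:4](=[N:9]\O)[C@H:2](N)[CH:3]=O` carries three groups around the saturated carbon C2: an amino group, the formyl carbon C3 with its oxygen, and the oxime carbon C4. C4 bears a methyl group and is doubly bonded to N9, which holds a hydroxyl group. In the product `C/[C:4]([N:9](O)[CH:3]=O)=[CH:2]\N` the formyl group sits on N9, and C2 is an alkene carbon that keeps its amino group. Reading the two drawings side by side gives the bookkeeping. C3-N9 forms. C2-C3 breaks. C2-C4 rises to a double bond, and C4-N9 drops to a single bond. The reacting atoms C2, C4, N9 and C3 close a ring of four atoms at the saddle point, so the formyl carbon has to be held by C2 and N9 at once across a three-atom unit.

What would one expect from the drawings alone? The forecaster reasoned that a ring this small aligns the bonding partners poorly. It reasoned that a good deal of the old carbon-carbon bond would have to be given up before the new carbon-nitrogen bond could repay it, so the barrier should be high. The forecaster thought that the amino group on C2 would feed electron density into C2 and smooth the cleavage. The forecaster pictured a lone pair on N9 directed at the carbonyl carbon C3, and it reasoned that a carbonyl carbon should accept such a pair willingly. The forecaster concluded that the saddle point would look like an attack of N9 on the formyl carbon, with the forming bond expected to be fairly short and further along than the stretched breaking bond.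

The geometry comes before the energies. At the saddle point the calculation gives lengths of 1.59 Å for C3-N9 and 2.00 Å for C2-C3 at the transition state. For the forming bond, the forecast of 1.80 Å for C3-N9 came out 0.21 Å too long. For the breaking bond, the forecast of 2.05 Å for C2-C3 came out 0.05 Å too long, which counts as a hit.

How far has each bond come? A word on the measure is needed: by bond order is meant the Wiberg bond order in the IAO basis, by charge the IAO charge, at B3LYP-D3(BJ)/def2-SVP on the data set's geometries. On the forming bond, C3-N9 has made 63% of its change in bond order at the transition state, and on the breaking bond, C2-C3 has made 56% of its change in bond order. The blind forecast that C3-N9 would be further along than C2-C3 at the transition state has the numbers leaning in its favour: they put C3-N9 ahead, though not by enough on every measure for a firm call. The calculation also gives a synchronicity of 0.95 at the transition state. The two bonds of the three-atom unit appear as C2-C4 with a bond order of 1.21 at the transition state and C4-N9 with a bond order of 1.47. As to where the saddle point stands between the two sides, the transition state is central.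

Which of the reacting atoms carries charge in the ring? The calculation gives a charge of 0.23 e on C3 at the transition state, a charge of -0.10 e on C2 and a charge of 0.01 e on N9.

Now the energies, with their convention: unless something else is named, an energy here is an electronic energy at B3LYP-D3/TZVP in the gas phase, and a barrier is counted from the reactant as the data set optimised it on its own. The energies are the RGD1 data set's own, at B3LYP-D3/TZVP; the set assigned the saddle point to this reaction with a trained classifier and reports no path followed from it at a DFT level; bond orders and charges are ours, at B3LYP-D3(BJ)/def2-SVP on the data set's geometries. For the forward direction the calculation gives a 49.1 kcal/mol barrier in electronic energy at B3LYP-D3/TZVP in the gas phase (above the reactant as the data set optimised it on its own). On that height, the blind forecast of 42.0 kcal/mol for the barrier in electronic energy at B3LYP-D3/TZVP in the gas phase (above the reactant as the data set optimised it on its own) came out 7.1 kcal/mol too low. Comparing the two sides, the calculation gives a reaction energy of -3.9 kcal/mol in electronic energy at B3LYP-D3/TZVP in the gas phase (between the molecules of the two sides, each as the data set optimised it on its own). For the way back the calculation gives a reverse barrier of 53.0 kcal/mol in electronic energy at B3LYP-D3/TZVP in the gas phase (above the product as the data set optimised it on its own).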